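Begin with me at the reactant end of the path, before any bond has started to change, and look at the step as drawn: `FC(F)(F)[C:6]([O:8][CH2:4][CH:5]=[CH2:9])=[S:7]>>FC(F)(F)[C:6](=[O:8])[S:7][CH2:9][CH:5]=[CH2:4]`. The step drawn here, read from left to right, is a concerted [3,3] rearrangement of an O-allylic thiono compound to the S-allylic thiolo compound.

What do you have on the left? Take C6 as your centre. It holds a double bond to S7, a single bond to O8 and a trifluoromethyl group. O8 carries a chain of three carbons: the methylene carbon C4, then C5, then the terminal methylene carbon C9. The carbon-carbon double bond of that chain is C5-C9, and C4-C5 is a single bond.

And on the right? C6 still holds the trifluoromethyl group, but its double bond now goes to O8 and its single bond to S7. The same three carbons hang from S7, and they are attached through C9. C4 is now the terminal methylene carbon, and the chain's double bond stands between C4 and C5.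

Which bonds must form and break to get from one side to the other? Read the two drawings against each other. S7-C9 forms: this new bond joins the sulfur to the terminal carbon of the chain. O8-C4 breaks: this is the bond that held the chain on oxygen. So one bond forms and one breaks, and the drawn bonds between them change as well. C6-O8 rises to a double bond, and S7-C6 drops to a single bond. C4-C5 rises to a double bond, and C5-C9 drops to a single bond.

Where do these atoms stand at the saddle point? S7, C6, O8, C4, C5 and C9 are the reacting atoms, and there they form a ring of six atoms. Its shape is a boat, with the atoms lying roughly as in the boat form of cyclohexane.

What does each reacting atom bear? The trifluoromethyl group sits on C6, and its three fluorine atoms are the same on both sides of the drawing. S7 and O8 bear no hydrogen. C5 bears one hydrogen, and C4 and C9 bear two each.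

Energies are electronic, at B3LYP-D3(BJ)/def2-SVP in the gas phase, counted from the minimum at the reactant end of the path; how far a bond has come means the share made of its change in Wiberg bond order between the path's two ends. 24.9 kcal/mol is the barrier, -11.4 kcal/mol the reaction energy. The saddle point has S7-C9 at 2.60 Å (bond order 0.29) and O8-C4 at 1.92 Å (bond order 0.41). At the saddle point the two forming and breaking bonds have come 42% of their way on the mean; its class, 205 steps computed alike, has a median of 42%, with eight of ten from 40% to 44%: this step lies inside that span. Halved at the median of their reaction energies, -11.7 kcal/mol, these steps show a median of 41% at the saddle points of the more downhill half and of 43% in the other half: 2 points apart, the more downhill half the less far along, but step by step the tie is weak (a correlation of +0.47 between reaction energy and progress; under +0.50): in this class the two halves do not part clearly; this step is of the less downhill half. Three classes computed alike, in the order of their median reaction energies, each with that median and with the median of how far the bonds have come at its saddle points: a 1,5-electrocyclisation of a C-vinyl azomethine ylide, 104 steps: -41.0 kcal/mol, 31%; this step's class, 205 steps: -11.7 kcal/mol, 42%; a 1,3-silyl shift of an allylsilane, 181 steps: +4.2 kcal/mol, 51%. In 0 of every 100 steps of this step's class the bond that stands in S7-C9's place is further along at the saddle point than the one in O8-C4's, in 77 the other way round; in 23 the two are level or no call can be made; in this step O8-C4 is the further along. Eight of ten or more of the steps of this step's class keep within 2 points of its median; allow for as much on a next step of the class.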